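`C[C:3](N[C:5](N)=[O:2])=[C:7](C)C`

Two methyl groups sit on C7 and one methyl group sits on C3, and these two carbons are joined by a double bond. C3 also carries a nitrogen that bears one hydrogen, and this nitrogen links C3 to C5. C5 is a carbonyl carbon: it is doubly bonded to O2 and carries an amino group, which places it between two nitrogens at the centre of a urea. The step as drawn is `C[C:3](N[C:5](N)=[O:2])=[C:7](C)C>>C[C:3]12N[C:5]1(N)[O:2][C:7]2(C)C`. Comparing the two sides, C5-C3 forms and C7-O2 forms. C3-C7 drops to a single bond and C5-O2 drops to a single bond. The nitrogen between C3 and C5 ends up in a three-membered ring with these two carbons. C3, C5, O2 and C7 make up a four-membered ring, and the two rings share the C3-C5 edge. At the transition state, the reacting atoms form a ring of four atoms.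

From these structures one would expect a very high barrier, since a four-centre closure onto an unreactive urea carbonyl should be symmetry-disfavoured and the overall change should be strongly uphill. The forecaster reasoned that so uphill a step should pass through a late transition state. Both new bonds should already be short there, and the old double bonds should be largely gone. The two new bonds would be expected to form out of step. The forecaster reasoned that the nitrogen on C3 would help push electron density into the carbonyl carbon C5, but was mistaken to take this as favouring attack through C3, since such a nitrogen makes C7 the nucleophilic end of the alkene. On that mistaken premise, the forecaster expected the C5-C3 bond to develop first as the alkene attacked C5. Positive character should then collect on C7 and negative character on O2. The forecaster thought the two methyl groups on C7 would stabilise that positive character. O2 should then swing onto C7 to close the four-membered ring. The forecaster judged that this collapse would need no second saddle point. The forecaster pictured one transition state with two recognisable stages along the path.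

With the structures read and the expectations laid out, the calculation can take over. The level is B3LYP-D3(BJ)/def2-SVP in the gas phase and the energies are given in electronic energy, unless something else is named; a barrier is counted from the minimum at the reactant end of the path. Bond orders are Wiberg bond orders in the IAO basis and charges are IAO charges. The atoms to watch along the path are the two pairs that must bond, C5 with C3 and C7 with O2. At 5% of the stretch of the path in which the bonds change the electronic energy at B3LYP-D3(BJ)/def2-SVP in the gas phase is 54.9 kcal/mol above the minimum at the reactant end of the path, with C5-C3 at 1.99 Å (bond order 0.08), C7-O2 at 2.28 Å (0.04).

Where does the transition state lie? The transition state comes at 48% of the stretch of the path in which the bonds change. In the calculation the climb to that saddle point comes out as an 84.8 kcal/mol barrier in electronic energy above the minimum at the reactant end of the path at B3LYP-D3(BJ)/def2-SVP in the gas phase. Beside it stands an 82.0 kcal/mol barrier in electronic energy above the minimum at the reactant end of the path at ωB97M-V/def2-TZVP//B3LYP-D3(BJ)/def2-SVP in the gas phase. On the height of the climb, the blind forecast of 58.0 kcal/mol for the barrier in electronic energy above the minimum at the reactant end of the path at B3LYP-D3(BJ)/def2-SVP in the gas phase came out 26.8 kcal/mol too low. As to the position of the saddle point, the blind forecast that the transition state would be late does not hold: judged by how far the bond changes have come, the transition state is central.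

The progress of each new bond can be placed on the same scale. C5-C3 reaches half of its change at 43% of the stretch of the path in which the bonds change, and C7-O2 reaches half of its change at 54% of that stretch. The blind forecast that C5-C3 would change before C7-O2 along the path has the numbers leaning in its favour: they put C5-C3 ahead, though not by enough on every measure for a firm call. The forecast that the path would run in two stages does not hold: the path runs in one stage.

The same two pairs of atoms are the ones to look at once more beyond the saddle point. At 94% of the stretch of the path in which the bonds change the electronic energy at B3LYP-D3(BJ)/def2-SVP in the gas phase is 64.1 kcal/mol above the minimum at the reactant end of the path, with C5-C3 at 1.48 Å (bond order 0.89), C7-O2 at 1.68 Å (0.79). At 94% of that stretch the path is not yet at its end: the energy there lies 10.2 kcal/mol above the minimum at the product end of the path. The calculation finds a reaction energy in electronic energy between the minima at the two ends of the path at B3LYP-D3(BJ)/def2-SVP in the gas phase that comes to 53.9 kcal/mol. This step's reaction energy is better taken from ωB97M-V/def2-TZVP, which on the same geometries gives +46.8 kcal/mol.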